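`CC(C)[C@@H:1]([CH:8]=[CH2:2])[N+:9](C)(C)[O-:7]`

An isopropyl group, a vinyl group and the nitrogen of an amine oxide all sit on the carbon C1 in `CC(C)[C@@H:1]([CH:8]=[CH2:2])[N+:9](C)(C)[O-:7]>>CC(C)/[CH:1]=[CH:8]\[CH2:2][O:7][N:9](C)C`. The step drawn here, read from left to right, is a [2,3]-Meisenheimer rearrangement of an allylic amine oxide. In the reactant, C1 is a stereocentre that also bears one hydrogen. Its vinyl group consists of C8, attached directly to C1, and the methylene end C2. The nitrogen N9 bears two methyl groups and a positive formal charge, and its oxygen O7, bonded to N9 alone, bears a negative formal charge. The product is an open chain with no formal charges, in which O7 links the methylene carbon C2 to N9 and the isopropyl group stands on the alkene carbon C1. The C2-O7 bond forms between the oxide oxygen and the methylene end, and the C1-N9 bond breaks. C2-C8 drops to a single bond, and C8-C1 rises to a double bond. That double bond is drawn Z, with the isopropyl group and C2 on the same side, and C1 is no longer a stereocentre. Every structure stays as optimised in the gas phase; a solvent model changes the energy alone; as its zero a barrier has the reactant at its lowest located minimum; all barriers rest on electronic energies from B3LYP-D3(BJ)/def2-SVP. This step's barrier is 18.8 kcal/mol in a conductor-like polarizable continuum model of acetonitrile and 17.7 kcal/mol in the SMD (solvation model based on density) continuum model of acetonitrile, a shift of -1.1 kcal/mol with the change of model. With 89 steps of this class counted, this change of model moves the barrier by -1.0 kcal/mol in the median; -1.5 kcal/mol to -0.8 kcal/mol covers eight of ten steps; this step, itself counted, lies within that span. Should a further step of the class come up, take 1.0 kcal/mol off the value in the conductor-like model of acetonitrile, and the result estimates that step's barrier in the SMD model of acetonitrile, the margin being 0.5 kcal/mol, the span's greatest distance from the median; no error of a continuum model is in that margin, only the spread of the shift. This step's barrier by the rule is 18.8 kcal/mol less 1.0 kcal/mol, which is 17.8 kcal/mol; the calculation in the SMD model of acetonitrile gives 17.7 kcal/mol; the two lie 0.1 kcal/mol apart, inside the margin; without the 1.0 kcal/mol of the rule the gap is 1.1 kcal/mol. On the same geometries the more reliable ωB97M-V/def2-TZVP puts this step's gas-phase barrier 10.3 kcal/mol higher than B3LYP-D3(BJ)/def2-SVP does.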